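`c1cc[c:6]([CH-:4][O:2][CH2:5][C:3](C2CC2)=[CH2:7])cc1`

What does the group on C3 do to the barrier and to the transition state of this anionic rearrangement?

The single change is that group: a cyclopropyl ring in `C=C(CO[CH-]c1ccccc1)C1CC1` and a methoxy group in `C=C(CO[CH-]c1ccccc1)OC`. The reaction, drawn for the cyclopropyl member, is `c1cc[c:6]([CH-:4][O:2][CH2:5][C:3](C2CC2)=[CH2:7])cc1>>c1cc[c:6]([C@@H:4]([CH2:7][C:3](C2CC2)=[CH2:5])[O-:2])cc1`. C4 carries the formal negative charge and is bonded to O2 and to the phenyl carbon C6. In the step, C7-C4 forms and C5-O2 breaks, while C3-C5 rises to a double bond and C7-C3 drops to a single bond. C3 neither gains nor loses a neighbour, and the varied group sits on it. That places the change directly next to C5 and C7, the two carbons of the allyl unit where a bond to another atom is made or lost.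

Two questions are open. How high is the barrier in each member, and what differs between the two transition states?

Unless something else is named, an energy here is an electronic energy at ωB97M-V/def2-TZVP on geometries from B3LYP-D3(BJ)/def2-SVP in the gas phase, and a barrier is counted from the reactant at its lowest located minimum. The calculation finds that going from the methoxy member to the cyclopropyl member lowers the barrier in electronic energy above the reactant at its lowest located minimum at ωB97M-V/def2-TZVP//B3LYP-D3(BJ)/def2-SVP in the gas phase by 3.7 kcal/mol, from 13.3 kcal/mol to 9.6 kcal/mol. For comparison, the barrier in electronic energy above the reactant at its lowest located minimum at B3LYP-D3(BJ)/def2-SVP in the gas phase for the cyclopropyl member, 4.0 kcal/mol, is lower than that for the methoxy member, 7.1 kcal/mol.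

Now the transition states, one bond at a time. By bond order is meant the Wiberg bond order in the IAO basis, at B3LYP-D3(BJ)/def2-SVP. How long is the forming bond C7-C4 in each member? In the optimised structures, C7-C4 at the transition state of the cyclopropyl member, 2.95 Å, is shorter than that bond at the transition state of the methoxy member, 3.04 Å. And what of the breaking bond C5-O2, and of the overall progress of the two bonds? Here the two members are about the same in the C5-O2 distance, the mean share of their change in bond order that the two forming and breaking bonds have made and the synchronicity, all at the transition state.

Within each member, which of the two bonds has come further? At the transition state of the cyclopropyl member, C7-C4 is less advanced than C5-O2, and at the transition state of the methoxy member, C7-C4 is less advanced than C5-O2. Where on the path does the saddle point stand? The transition state is early in both members.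

Where does the step end? In the calculation, the reaction energy in electronic energy between the separate, relaxed molecules of the two sides at ωB97M-V/def2-TZVP//B3LYP-D3(BJ)/def2-SVP in the gas phase for the methoxy member, -28.5 kcal/mol, and that for the cyclopropyl member, -29.1 kcal/mol, are about the same.

Does the C7-C4 distance go along with the barrier here?

In this pair the lower barrier in electronic energy above the reactant at its lowest located minimum at ωB97M-V/def2-TZVP//B3LYP-D3(BJ)/def2-SVP in the gas phase goes with the shorter C7-C4 distance at the transition state.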